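`COC(OC)[C@@H:5]1[CH:7]=[CH:9][CH2:11][CH:1]=[CH:3]1>>COC(OC)[c:5]1[cH:7][cH:9][cH:11][cH:1][cH:3]1.[H][H]`

`c1cc([C@@H:5]2[CH:7]=[CH:9][CH2:11][CH:1]=[CH:3]2)ccn1>>c1cc(-[c:5]2[cH:7][cH:9][cH:11][cH:1][cH:3]2)ccn1.[H][H]`

Read from left to right, both reactions drawn here are of one class: each is a loss of dihydrogen from a cyclohexa-1,4-diene to an arene.

Same in both: a six-membered carbon ring with two saturated carbons, C5 and C11, facing each other across it. Two double bonds link them, C7-C9 on one side and C1-C3 on the other, with C5 bonded to C7 and C3, and C11 bonded to C9 and C1. H5 is the one hydrogen on C5. H11 is one of the two hydrogens on C11, and its partner stays in place. Bond changes, the same for both members: H5-H11 forms, H5-C5 breaks and C11-H11 breaks, so one new bond and two broken.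

The one thing changed is the group on C5. In the dimethoxymethyl member it is a carbon bearing two methoxy groups and one hydrogen. In the 4-pyridyl member it is a pyridine ring, bonded through the carbon opposite its nitrogen. Either way the group stands directly on C5, a reacting atom, and its bond to C5 stays intact. The dimethoxymethyl member gives a benzene ring carrying that same group, and the 4-pyridyl member gives a benzene ring bonded to the pyridine ring. Dihydrogen is the second product of each.

The energies at both levels rest on the geometries optimised at B3LYP-D3(BJ)/def2-SVP; gaps of 1.0 kcal/mol or less are left uncalled; either member's barrier starts from the reactant at its lowest located minimum; the numbers compared are electronic energies in the gas phase.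

At B3LYP/def2-SVP one finds a barrier of 48.7 kcal/mol for the dimethoxymethyl member and of 47.2 kcal/mol for the 4-pyridyl member, a gap of 1.5 kcal/mol with the 4-pyridyl member as the lower.

The barriers at B3LYP-D3(BJ)/def2-SVP are 46.1 kcal/mol for the dimethoxymethyl member and 45.3 kcal/mol for the 4-pyridyl member: 0.8 kcal/mol apart, and so too close to call.

Between B3LYP/def2-SVP and B3LYP-D3(BJ)/def2-SVP the two barriers move by -2.6 kcal/mol (the dimethoxymethyl member) and -1.9 kcal/mol (the 4-pyridyl member); the gap, the 4-pyridyl member's barrier less the dimethoxymethyl member's, goes from -1.5 kcal/mol to -0.8 kcal/mol: a move of 0.7 kcal/mol.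

With 107 pairs of 71 reactions of this class counted, by size, the median move is 2.2 kcal/mol for a barrier and 0.1 kcal/mol for a gap, and eight gaps of ten move by 0.2 kcal/mol or less; where the gap is called at B3LYP/def2-SVP, in 46 pairs, the order holds at B3LYP-D3(BJ)/def2-SVP in 43, turns in none and is too close to call in 3; this pair is one of those counted.

Should a further pair of this class come up, the gap at B3LYP/def2-SVP stands for the gap at B3LYP-D3(BJ)/def2-SVP, give or take 0.2 kcal/mol in eight cases of ten; against a gap's 0.1 kcal/mol, a barrier's own median move is 2.2 kcal/mol: twice as much or more; what is counted is how the change of level carries through a pair, not the error of either level.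

This pair's gap moves by 0.7 kcal/mol, beyond the 0.2 kcal/mol that eight of ten keep; the pair's order, called at B3LYP/def2-SVP, comes too close to call at B3LYP-D3(BJ)/def2-SVP.

How often such an estimate holds was counted on some computed cases of the class; for further cases it may hold less often.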